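The structures as drawn already mark out the reacting atoms. In the nitrone `COC(=O)C[N+:1](=[CH2:2])[O-:9]`, N1 carries the formal positive charge and O9 the formal negative charge, while C2 is a bare methylene end. The substituent on N1 is a methylene group bearing a methyl ester. In the alkene `COC[CH:4]=[CH2:5]`, C4 carries the methoxymethyl group and C5 is a bare methylene end. The dipole offers C2 and O9 as its two ends, the alkene offers C4 and C5, and the paths fork over which end meets which.

One way of joining them is `COC(=O)C[N+:1](=[CH2:2])[O-:9].COC[CH:4]=[CH2:5]>>COC[C@@H:4]1[CH2:2][N:1](CC(=O)OC)[O:9][CH2:5]1`. Here C2-C4 forms and O9-C5 forms, the substituted carbon goes to the carbon of the dipole, and the ring of `COC[C@H]1CON(CC(=O)OC)C1` closes. The other way is `COC(=O)C[N+:1](=[CH2:2])[O-:9].COC[CH:4]=[CH2:5]>>COC[C@@H:4]1[O:9][N:1](CC(=O)OC)[CH2:2][CH2:5]1`. Here C2-C5 forms and O9-C4 forms, the substituted carbon goes to oxygen, and the ring of `COC[C@H:4]1[CH2:5][CH2:2][N:1](CC(=O)OC)[O:9]1` closes. Both rings have five atoms. In either joining, C2-N1 and C4-C5 each drop to a single bond. Each joining comes as an endo path and an exo path, named by the methoxymethyl group, and the same bonds form in both members of a pair. The exo path at carbon is drawn to `COC[C@@H]1CON(CC(=O)OC)C1`, the mirror image of the product shown above for that joining, but the hand drawn is arbitrary, as each path gives both enantiomers. Four paths are therefore in play: endo and exo with the substituted carbon at carbon, and endo and exo with the substituted carbon at oxygen.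

The forecaster reasoned that the larger frontier coefficient of the alkene would lie on the bare C5. It reasoned that C2 would bond best to that end and that C4 would go to O9. It also thought that the methoxymethyl group would be better placed next to the small oxygen than next to the carbon of the dipole. The forecaster expected that both paths at oxygen would have lower barriers than both paths at carbon. It judged that the cost of the endo arrangement would outweigh any attraction, and that exo would lie below endo in each pair. That gap should be small at oxygen and larger at carbon.

Unless something else is named, an energy here is an electronic energy at ωB97M-V/def2-TZVP on geometries from B3LYP-D3(BJ)/def2-SVP in the gas phase and a barrier is counted from the separated molecules. On the sequence of the four paths, the blind forecast that the barriers would rise in the order the exo substituted carbon at oxygen path, the endo substituted carbon at oxygen path, the exo substituted carbon at carbon path and the endo substituted carbon at carbon path does not hold: in rising order of the barrier in electronic energy above the separated molecules at ωB97M-V/def2-TZVP//B3LYP-D3(BJ)/def2-SVP in the gas phase: the endo substituted carbon at oxygen path, 9.2 kcal/mol, and the endo substituted carbon at carbon path, 9.9 kcal/mol, and the exo substituted carbon at oxygen path, 10.1 kcal/mol, about the same; the exo substituted carbon at carbon path, 11.6 kcal/mol.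

The two endo paths differ in which alkene carbon meets O9. For this pair, the barrier in electronic energy above the separated molecules at ωB97M-V/def2-TZVP//B3LYP-D3(BJ)/def2-SVP in the gas phase of the endo substituted carbon at carbon path and that of the endo substituted carbon at oxygen path lie 0.7 kcal/mol apart, which counts as about the same. The endo substituted carbon at oxygen path and the endo substituted carbon at carbon path lie too close to name a winner. Setting the two paths at oxygen side by side, the barrier in electronic energy above the separated molecules at ωB97M-V/def2-TZVP//B3LYP-D3(BJ)/def2-SVP in the gas phase of the exo substituted carbon at oxygen path and that of the endo substituted carbon at oxygen path lie 0.9 kcal/mol apart, which counts as about the same. For the exo path at carbon, the barrier in electronic energy above the separated molecules at ωB97M-V/def2-TZVP//B3LYP-D3(BJ)/def2-SVP in the gas phase of the exo substituted carbon at carbon path lies 2.4 kcal/mol above that of the endo substituted carbon at oxygen path.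

How far has each path come at its saddle point? The bond orders are of Wiberg's kind, in the IAO basis, at B3LYP-D3(BJ)/def2-SVP. The transition state is early in all four paths. When C2 joins C4 and O9 joins C5, C2-C4 has made 41% of its change in bond order at the transition state of the endo substituted carbon at carbon path, and O9-C5 has made 38% of its change in bond order. In the exo partner, C2-C4 has made 39% of its change in bond order at the transition state of the exo substituted carbon at carbon path, and O9-C5 has made 36% of its change in bond order. These two saddle points come to a synchronicity of 0.96 at the transition state of the endo substituted carbon at carbon path and a synchronicity of 0.95 at the transition state of the exo substituted carbon at carbon path.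

When C2 joins C5 and O9 joins C4, C2-C5 has made 40% of its change in bond order at the transition state of the endo substituted carbon at oxygen path, and O9-C4 has made 33% of its change in bond order. In the exo partner, C2-C5 has made 39% of its change in bond order at the transition state of the exo substituted carbon at oxygen path, and O9-C4 has made 32% of its change in bond order. Here the saddle points come to a synchronicity of 0.90 at the transition state of the endo substituted carbon at oxygen path and a synchronicity of 0.90 at the transition state of the exo substituted carbon at oxygen path.

Beyond the transition states lie the ring products; for these, in rising order of the reaction energy in electronic energy between the separate, relaxed molecules of the two sides at ωB97M-V/def2-TZVP//B3LYP-D3(BJ)/def2-SVP in the gas phase: the endo substituted carbon at oxygen path, -39.7 kcal/mol, and the exo substituted carbon at oxygen path, -39.7 kcal/mol, about the same; the endo substituted carbon at carbon path, -36.6 kcal/mol, and the exo substituted carbon at carbon path, -36.6 kcal/mol, about the same.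

How far the barriers hang on the level is the last question. The two endo paths have a barrier of 2.1 kcal/mol in electronic energy above the separated molecules at B3LYP-D3(BJ)/def2-SVP in the gas phase on the endo substituted carbon at oxygen path and a barrier of 3.9 kcal/mol in electronic energy above the separated molecules at B3LYP-D3(BJ)/def2-SVP in the gas phase on the endo substituted carbon at carbon path. The two exo paths have a barrier of 3.9 kcal/mol in electronic energy above the separated molecules at B3LYP-D3(BJ)/def2-SVP in the gas phase on the exo substituted carbon at oxygen path and a barrier of 5.4 kcal/mol in electronic energy above the separated molecules at B3LYP-D3(BJ)/def2-SVP in the gas phase on the exo substituted carbon at carbon path.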